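Question: what does this step do to its atoms, and how does it stand within its class?

As drawn in `C/[N:5]=[C:6](\c1ccc(F)cc1)[O:7][C:8](C)=O>>C[N:5]([C:6](c1ccc(F)cc1)=[O:7])[C:8](C)=O`, N5 carries a methyl group, C6 carries a phenyl ring with fluorine in the para position, and C8 is the carbonyl carbon of an acetyl group attached to O7.

The step drawn here, read from left to right, is a Mumm rearrangement.

On the left stands `C/[N:5]=[C:6](/[O:7][C:8](C)=O)c1ccc(F)cc1`, an open-chain isoimide: N5 is doubly bonded to C6, and O7 links C6 to the acetyl group. The atoms N5, C6, O7 and C8 form a chain of four, with N5 and C8 at its two ends. On the right stands `C[C:8](=O)[N:5](C)[C:6](=[O:7])c1ccc(F)cc1`, an imide: N5 is singly bonded to its methyl group, to C6 and to C8, and both of these carbons are carbonyl carbons. Both sides are neutral isomers of each other.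

The new bond is N5-C8, which joins the two ends of the chain, and O7-C8 is lost. The acetyl carbon C8 passes from O7 to N5. C6-O7 rises to a double bond, and C6-N5 drops to a single bond.

Both levels are run on one set of geometries, from B3LYP-D3(BJ)/def2-SVP; all energies are electronic energies in the gas phase; a reaction energy is the difference between the reactant and the product, each at its lowest located minimum.

This step's reaction energy reads -17.9 kcal/mol at B3LYP/def2-SVP and -19.0 kcal/mol at B3LYP-D3(BJ)/def2-SVP; the shift is -1.1 kcal/mol.

For this class (155 counted steps), the same change of level shifts the reaction energy by -2.5 kcal/mol in the median, by -3.3 kcal/mol to -1.1 kcal/mol in eight of ten; this step, one of those counted, lies at the upper end of that span.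

With a further step of this class in hand, take 2.5 kcal/mol off the value at B3LYP/def2-SVP, and the result estimates that step's reaction energy at B3LYP-D3(BJ)/def2-SVP, with a margin of 1.4 kcal/mol, that span's farthest reach from its median; the margin tells how well the one level can stand in for the other in this class, not how accurate either is; a margin of more than half the median (1.4 kcal/mol on 2.5 kcal/mol) leaves the sign of the shift settled in eight cases of ten and its size open between -3.3 kcal/mol and -1.1 kcal/mol: what carries over is which way, not how far.

Worked on this step, -17.9 kcal/mol less 2.5 kcal/mol makes -20.4 kcal/mol; at B3LYP-D3(BJ)/def2-SVP the calculation gives -19.0 kcal/mol; the difference, 1.4 kcal/mol, is inside the margin; taken over unchanged, the value at B3LYP/def2-SVP would lie 1.1 kcal/mol from the one at B3LYP-D3(BJ)/def2-SVP: closer than the rule's estimate.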